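How far along its path does the saddle point of this step lie, and does that go with the other steps of its class?

Begin at the reactant end of the path, before any bond has started to change. The step as drawn, with labels on its reacting atoms, is `[CH2:3]=[O+:1][O-:6].CO[C:9](C)=[CH2:2]>>CO[C@@:9]1(C)[CH2:3][O:1][O:6][CH2:2]1`. As drawn, from left to right, this step is a 1,3-dipolar cycloaddition of a carbonyl oxide to an alkene.

At this end there are two separate molecules. The carbonyl oxide `[CH2:3]=[O+:1][O-:6]` is a chain of three atoms. C3, a methylene end with two hydrogens, is double-bonded to O1, and O1 is single-bonded to O6. As drawn, O1 carries the formal positive charge and O6 the formal negative charge. O6 is the terminal atom of the chain and bears no group.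

The alkene `CO[C:9](C)=[CH2:2]` has its double bond between C9 and C2. C2 is a methylene end with two hydrogens. C9 bears a methyl group and a methoxy group, so it holds no hydrogen. Both groups of the alkene therefore stand on one carbon, and the other alkene carbon bears only hydrogens.

Now read across the arrow. Two bonds form between the two molecules. C3-C9 forms between the methylene end of the carbonyl oxide and the substituted carbon of the alkene. O6-C2 forms between the terminal oxygen and the methylene end of the alkene. Two bonds of the reactants change as well: C3-O1 drops to a single bond, and C9-C2 drops to a single bond. O1 stays bonded to O6 on both sides of the arrow.

The product `CO[C:9]1(C)[CH2:3][O:1][O:6][CH2:2]1` is a five-membered ring with two oxygen atoms bonded to each other, and it is drawn with no formal charges. Walking around the ring from C9, you meet C3, then O1, O6 and C2, and so return to C9. C9 now carries four groups: the methyl group, the methoxy group, C3 and C2. C3 and C2 are each a methylene carbon with two hydrogens, and one methylene carbon separates each ring oxygen from C9.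

Between these two ends the path crosses one saddle point, of exo shape, and the two bonds to watch there are C3-C9 and O6-C2. Endo and exo go by the alkene's methyl group here, and not by its ether group.

At B3LYP-D3(BJ)/def2-SVP in the gas phase: electronic energies, counted from the complex of the two partners; a bond's progress is the share made of its change in Wiberg bond order between the path's two ends. This step's barrier is 8.7 kcal/mol and its reaction energy -49.9 kcal/mol. The saddle point in numbers: C3-C9 2.25 Å (bond order 0.29) and O6-C2 2.33 Å (bond order 0.25). There the two forming bonds have come 27% of their way on the mean; in its class, 97 steps computed alike, the median is 21% and eight of ten lie between 17% and 27%: this step lies at the upper edge of that span, within a point of its end. Halved at the median of their reaction energies, -52.6 kcal/mol, these steps show a median of 20% at the saddle points of the more downhill half and of 25% in the other half: in this class the bonds have come less far at the saddle points of the more downhill steps; this step is of the less downhill half. Three classes computed alike, in the order of their median reaction energies, each with that median and with the median of how far the bonds have come at its saddle points: this step's class, 97 steps: -52.6 kcal/mol, 21%; a four-electron ring opening of a 2H-oxete, 224 steps: -27.5 kcal/mol, 48%; a [1,7]-sigmatropic hydrogen shift, 376 steps: -0.7 kcal/mol, 50%. On a next step of this step's class allow for 6 points to either side of the class's median: eight of ten or more of its steps lie within that; less far the more downhill that next step is.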